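What can be trusted before any calculation? The drawing: `CC[C:2][O:9]C.CC[SiH3:5]>>CC[C@@H:2]([O:9]C)[SiH2:5]CC`. C2 carries an ethyl group and the methoxy oxygen O9, and these are its only two neighbours. Si5 carries an ethyl group, two further hydrogens and H5. The labels demand three changes: C2-Si5 forms, C2-H5 forms and Si5-H5 breaks. As drawn, from left to right, this step is an insertion of a singlet carbene into the Si-H bond of a hydrosilane.

A sceptic now has to ask several things. How high is the barrier of this step? Which kind of energy stands behind that height? Does the height survive a change of method on the same geometries? And where does the step end?

A height needs a convention. Throughout, the level is ωB97M-V/def2-TZVP//B3LYP-D3(BJ)/def2-SVP in the gas phase, the energies are given in electronic energy and a barrier is counted from the complex of the two partners, unless something else is named. For the saddle point, the calculation finds a 2.7 kcal/mol barrier at ωB97M-V/def2-TZVP//B3LYP-D3(BJ)/def2-SVP in the gas phase, in electronic energy, above the complex of the two partners.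

That figure describes a motionless molecule, so what happens once zero-point energy enters? The step then carries a 3.5 kcal/mol barrier at ωB97M-V/def2-TZVP//B3LYP-D3(BJ)/def2-SVP in the gas phase, in electronic energy with zero-point energy, above the complex of the two partners.

The enthalpy of activation is the enthalpy difference between the saddle point and the starting state: electronic energy plus zero-point energy, thermal energy and the pressure-volume term. Here the computed value is a 2.3 kcal/mol barrier at ωB97M-V/def2-TZVP//B3LYP-D3(BJ)/def2-SVP in the gas phase, in enthalpy, above the complex of the two partners.

What does free energy make of the same saddle point? The harmonic treatment yields a 6.6 kcal/mol barrier at ωB97M-V/def2-TZVP//B3LYP-D3(BJ)/def2-SVP in the gas phase, in free energy (harmonic, 1 atm), above the complex of the two partners. How much hangs on the low modes? Treated after Grimme, they give a 5.1 kcal/mol barrier at ωB97M-V/def2-TZVP//B3LYP-D3(BJ)/def2-SVP in the gas phase, in free energy (low modes after Grimme, 1 atm), above the complex of the two partners. Does the standard state matter? The other standard state brings a 6.6 kcal/mol barrier at ωB97M-V/def2-TZVP//B3LYP-D3(BJ)/def2-SVP in the gas phase, in free energy (harmonic, 1 M), above the complex of the two partners, and beside it stands a 5.1 kcal/mol barrier at ωB97M-V/def2-TZVP//B3LYP-D3(BJ)/def2-SVP in the gas phase, in free energy (low modes after Grimme, 1 M), above the complex of the two partners. The geometry's own level offers a cross-check: at B3LYP-D3(BJ)/def2-SVP in the gas phase, free energy (low modes after Grimme, 1 atm) in place of electronic energy raises the barrier, counted from the complex of the two partners, by 2.4 kcal/mol.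

The kind of energy is one choice, and the method is another. What remains of the height when the geometries stay fixed and the method changes? On the geometries optimised at B3LYP-D3(BJ)/def2-SVP, the saddle point's and those of the minima on both sides, the barrier in electronic energy above the complex of the two partners in the gas phase comes to 1.9 kcal/mol at B3LYP-D3(BJ)/def2-SVP, 2.5 kcal/mol at B3LYP-D3(BJ)/def2-TZVP, 3.7 kcal/mol at ωB97X-D/6-311+G(d,p) and 2.7 kcal/mol at ωB97M-V/def2-TZVP. Each of these can be held against the geometry's own level. For the basis set, going from B3LYP-D3(BJ)/def2-SVP to B3LYP-D3(BJ)/def2-TZVP//B3LYP-D3(BJ)/def2-SVP, in electronic energy in the gas phase, moves the barrier, counted from the complex of the two partners, by 0.6 kcal/mol: the two values count as about the same. For a change of functional and basis set, going from B3LYP-D3(BJ)/def2-SVP to ωB97X-D/6-311+G(d,p)//B3LYP-D3(BJ)/def2-SVP, in electronic energy in the gas phase, raises the barrier, counted from the complex of the two partners, by 1.8 kcal/mol.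

Last comes the question of where the step leads. The step has a reaction energy of -65.9 kcal/mol at ωB97M-V/def2-TZVP//B3LYP-D3(BJ)/def2-SVP in the gas phase, in electronic energy, between the minima at the two ends of the path. The calculation also gives a reaction energy of -67.5 kcal/mol at B3LYP-D3(BJ)/def2-SVP in the gas phase, in electronic energy, between the minima at the two ends of the path.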